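Two new bonds have to be made in `C1C[N+:5]([O-:7])=[CH:9]C1.C[C:6](C)=[CH:1]C(=O)C(F)(F)F>>C[C:6]1(C)[C@@H:9]2CCC[N:5]2[O:7][C@H:1]1C(=O)C(F)(F)F`: C9-C6 and O7-C1. C9-N5 drops to a single bond, and so does C6-C1. As drawn, from left to right, this step is a 1,3-dipolar cycloaddition of a nitrone to an alkene.

What do the drawn structures say about the atoms involved? C9 is the ring carbon double-bonded to N5; N5 bears a positive formal charge and O7 a negative one. C6 carries two methyl groups, and C1 carries a hydrogen and the trifluoroacetyl group. So C9 ends up bonded to the carbon with the two methyl groups, and O7 to the carbon with the trifluoroacetyl group. The product has two five-membered rings that share one bond.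

One saddle point joins these two ends. It is exo, with the trifluoroacetyl carbonyl group s-cis to the reacting C6-C1 double bond, and the reacting atoms form a ring of five atoms in it. How high is it? The level is ωB97M-V/def2-TZVP//B3LYP-D3(BJ)/def2-SVP in the gas phase, the energies are given in electronic energy and a barrier is counted from the separated molecules, unless something else is named. On that footing the calculation gives a barrier of 13.4 kcal/mol above the separated molecules, in electronic energy at ωB97M-V/def2-TZVP//B3LYP-D3(BJ)/def2-SVP in the gas phase.

What happens to the number when the count starts elsewhere? The two partners meet in a complex at the reactant end of the path, and that minimum is a second starting point. The same saddle point carries a barrier of 22.9 kcal/mol above the complex of the two partners, in electronic energy at ωB97M-V/def2-TZVP//B3LYP-D3(BJ)/def2-SVP in the gas phase.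

How far apart do the two zeros lie at the level of the geometries? Counted from the complex of the two partners the barrier in electronic energy at B3LYP-D3(BJ)/def2-SVP in the gas phase is 13.0 kcal/mol higher than counted from the separated molecules. One caution: in a basis of this size each partner borrows the other's basis functions once the two are close, which lowers the complex and the transition state by a few kcal/mol against the separated molecules (basis-set superposition).

Which number does the saddle point receive from other levels? The structures stay in place, and the energy evaluated on them is what changes. With the saddle point and the minima on both sides kept as optimised at B3LYP-D3(BJ)/def2-SVP, the barrier in electronic energy above the separated molecules in the gas phase comes to 6.9 kcal/mol at B3LYP-D3(BJ)/def2-SVP, 11.1 kcal/mol at M06-2X/6-311+G(d,p), 10.7 kcal/mol at PBE0-D3(BJ)/def2-TZVP, 8.3 kcal/mol at ωB97X-D/def2-SVP and 13.4 kcal/mol at ωB97M-V/def2-TZVP.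

How does each level stand against the one that produced the geometries? Taking them one at a time answers this. In electronic energy in the gas phase, the change from B3LYP-D3(BJ)/def2-SVP to M06-2X/6-311+G(d,p)//B3LYP-D3(BJ)/def2-SVP raises the barrier, counted from the separated molecules, by 4.2 kcal/mol. Next, in electronic energy in the gas phase, the change from B3LYP-D3(BJ)/def2-SVP to PBE0-D3(BJ)/def2-TZVP//B3LYP-D3(BJ)/def2-SVP raises the barrier, counted from the separated molecules, by 3.8 kcal/mol. Then, in electronic energy in the gas phase, the change from B3LYP-D3(BJ)/def2-SVP to ωB97X-D/def2-SVP//B3LYP-D3(BJ)/def2-SVP raises the barrier, counted from the separated molecules, by 1.4 kcal/mol.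

Where does the step lead, once both new bonds stand in the product? The step has a reaction energy of -14.0 kcal/mol between the minima at the two ends of the path, in electronic energy at ωB97M-V/def2-TZVP//B3LYP-D3(BJ)/def2-SVP in the gas phase. The path shows a reaction energy of -4.4 kcal/mol between the minima at the two ends of the path, in electronic energy at B3LYP-D3(BJ)/def2-SVP in the gas phase.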